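Let us start with what is drawn. In `CC[c:3]1o[cH:8][cH:2][cH:9]1` the ring is a five-membered one with an oxygen between C3 and C8; C3 carries the ethyl group, C8 carries a hydrogen. In `C[N:4]=[O:6]` the nitrogen N4 carries a methyl group and is doubly bonded to O6. The product on the board is `CC[C@:3]12O[C@H:8]([CH:2]=[CH:9]1)[O:6][N:4]2C`. C3-N4 forms and C8-O6 forms, the ring oxygen ends up as a bridge, and the reacting atoms make a ring of six atoms at the exo transition state.

How high is the climb, read from the structures alone? The forecaster reasoned that the nitrogen-oxygen double bond is weak and polarised and would react willingly. It thought the five-membered ring would be a reluctant partner that has to give up its cyclic stabilisation. The forecaster argued that the ethyl group at the new quaternary centre would add some cost. For the reaction energy, the forecaster reasoned that two sigma bonds replace two pi bonds, one of them weak, and it thought the sacrifice of the ring's stabilisation would cut into the energy released.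

Now we need a convention: the level is ωB97M-V/def2-TZVP//B3LYP-D3(BJ)/def2-SVP in the gas phase and the energies are given in electronic energy, unless something else is named; a barrier is counted from the separated molecules. For this saddle point we write down a 22.1 kcal/mol barrier in electronic energy above the separated molecules at ωB97M-V/def2-TZVP//B3LYP-D3(BJ)/def2-SVP in the gas phase. On the height of the climb, the blind forecast of 15.0 kcal/mol for the barrier in electronic energy above the separated molecules at ωB97M-V/def2-TZVP//B3LYP-D3(BJ)/def2-SVP in the gas phase came out 7.1 kcal/mol too low. The blind forecast of -12.0 kcal/mol for the reaction energy in electronic energy between the separate, relaxed molecules of the two sides at ωB97M-V/def2-TZVP//B3LYP-D3(BJ)/def2-SVP in the gas phase came out 5.3 kcal/mol too low.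

We now walk through the kinds of energy for the same saddle point. With the vibrations included, going from electronic energy to electronic energy with zero-point energy at B3LYP-D3(BJ)/def2-SVP in the gas phase raises the barrier, counted from the separated molecules, by 1.8 kcal/mol. Next on the board, going from electronic energy to enthalpy at B3LYP-D3(BJ)/def2-SVP in the gas phase moves the barrier, counted from the separated molecules, by 0.8 kcal/mol, which counts as about the same. The free energy comes next, and the calculation has a 37.1 kcal/mol barrier in free energy (low modes after Grimme, 1 atm) above the separated molecules at ωB97M-V/def2-TZVP//B3LYP-D3(BJ)/def2-SVP in the gas phase. The harmonic treatment yields a 37.1 kcal/mol barrier in free energy (harmonic, 1 atm) above the separated molecules at ωB97M-V/def2-TZVP//B3LYP-D3(BJ)/def2-SVP in the gas phase. The standard state of a free energy for dissolved species is a fixed reference concentration of one mole per litre for every species, in place of a reference pressure. With that reference we get a 35.2 kcal/mol barrier in free energy (low modes after Grimme, 1 M) above the separated molecules at ωB97M-V/def2-TZVP//B3LYP-D3(BJ)/def2-SVP in the gas phase.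

What remains is the level of theory, with the geometries untouched: with the saddle point and the minima on both sides kept as optimised at B3LYP-D3(BJ)/def2-SVP, the barrier in electronic energy above the separated molecules in the gas phase comes to 16.6 kcal/mol at B3LYP-D3(BJ)/def2-SVP, 19.3 kcal/mol at M06-2X/6-31G(d), 21.8 kcal/mol at ωB97X-D/6-311+G(d,p), 24.1 kcal/mol at ωB97X-D/def2-TZVP and 22.1 kcal/mol at ωB97M-V/def2-TZVP.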